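`FC(F)(F)[C:4](=[NH:1])[O:2][CH2:6]/[CH:9]=[CH:8]/c1ccc(Cl)cc1`

The ring in which the bonds change at the saddle point is a chair of six atoms, N1, C4, O2, C6, C9 and C8, in the step `FC(F)(F)[C:4](=[NH:1])[O:2][CH2:6]/[CH:9]=[CH:8]/c1ccc(Cl)cc1>>FC(F)(F)[C:4]([NH:1][C@@H:8](c1ccc(Cl)cc1)[CH:9]=[CH2:6])=[O:2]`. As drawn, from left to right, this step is a [3,3]-sigmatropic rearrangement of an allylic imidate to an amide (the Overman type).

On the left, C4 carries the trifluoromethyl group, a double bond to N1 and a single bond to O2. O2 is joined to the methylene carbon C6, and C6 to C9, which stands in a double bond to C8. C8 carries the chlorophenyl ring. On the right, N1-C8 is a new bond and O2-C6 is lost. C4-O2 rises to a double bond and N1-C4 drops to a single bond. C6-C9 rises to a double bond and C9-C8 drops to a single bond. The three-carbon chain, held through C6 on the left, is held through C8 on the right, and C6 ends as a terminal methylene carbon.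

The saddle point and the minima on both sides were optimised at B3LYP-D3(BJ)/def2-SVP. Every other level discussed here is a single point on those structures. How high is the saddle point above the reactant, and what barrier does each single point give? How far does each single point lie from the geometry's own level? And what reaction energy belongs to each level? The level is B3LYP-D3(BJ)/def2-SVP in the gas phase and the energies are given in electronic energy, unless something else is named; a barrier is counted from the reactant at its lowest located minimum.

To reach the saddle point, the imidate has to cross a barrier in electronic energy above the reactant at its lowest located minimum at B3LYP-D3(BJ)/def2-SVP in the gas phase that comes to 31.0 kcal/mol. The first single point brings a barrier in electronic energy above the reactant at its lowest located minimum at B3LYP/def2-SVP//B3LYP-D3(BJ)/def2-SVP in the gas phase that comes to 35.4 kcal/mol. The second brings a barrier in electronic energy above the reactant at its lowest located minimum at PBE0-D3(BJ)/def2-TZVP//B3LYP-D3(BJ)/def2-SVP in the gas phase that comes to 33.8 kcal/mol.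

The two ends of the step carry a number of their own. The amide stands against the imidate with a reaction energy of -14.8 kcal/mol in electronic energy between the separate, relaxed molecules of the two sides at B3LYP-D3(BJ)/def2-SVP in the gas phase. The first single point yields a reaction energy of -12.0 kcal/mol in electronic energy between the separate, relaxed molecules of the two sides at B3LYP/def2-SVP//B3LYP-D3(BJ)/def2-SVP in the gas phase. The second yields a reaction energy of -13.8 kcal/mol in electronic energy between the separate, relaxed molecules of the two sides at PBE0-D3(BJ)/def2-TZVP//B3LYP-D3(BJ)/def2-SVP in the gas phase.

Now the shifts of the barrier, in the order of the single points above. For the first, set against B3LYP-D3(BJ)/def2-SVP, B3LYP/def2-SVP//B3LYP-D3(BJ)/def2-SVP raises the barrier, counted from the reactant at its lowest located minimum, by 4.4 kcal/mol, both in electronic energy in the gas phase. For the second, set against B3LYP-D3(BJ)/def2-SVP, PBE0-D3(BJ)/def2-TZVP//B3LYP-D3(BJ)/def2-SVP raises the barrier, counted from the reactant at its lowest located minimum, by 2.9 kcal/mol, both in electronic energy in the gas phase.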